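Colleagues, let us put the step on the board: `[N+](=O)(c1ccc(cc1)[C@@H](C1C(c2c(cccc2)C(C=1O)=O)=O)[N:2](CCC[CH2:4][Br:3])Cc1ccccc1)[O-]>>O=[N+]([O-])c1ccc([C@@H](C2C(c3c(C(=O)C=2O)cccc3)=O)[N+:2]2(Cc3ccccc3)CCC[CH2:4]2)cc1.[Br-:3]`. Looking at these structures, the forecaster thought that the lone pair of N2 would attack C4 from the rear and push out bromide. The forecaster reasoned that two neutral groups would become a cation and an anion, which it thought would make the step costly. It reasoned that this separation of charge should push the transition state late. It expected the carbon-bromine bond to be substantially stretched there and the new nitrogen-carbon bond to be fairly short. The forecaster judged that a closure to five members should carry little penalty in electronic energy, and that the tether should hold N2 near C4. It thought that N2 would be only moderately nucleophilic, and it expected the groups around that nitrogen to raise the barrier. It assumed that contacts stabilising the reactant might be lost at the transition state, and that this would raise the barrier too. The forecaster expected the polarizable aromatic groups and the electron-accepting quinone and nitrophenyl units to help carry the separating charge, and it judged bromide a good leaving group.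

Let us now read the board ourselves. On the left, N2 carries a benzyl group, a four-carbon chain with Br3 on C4, and a methine carbon bearing the nitrophenyl ring. The left side is neutral overall. The right side shows a five-membered ring around a positively charged nitrogen, beside a bromide anion. Two changes are marked: N2-C4 forms and C4-Br3 breaks. The drawing shows a displacement of bromide by an amine of the same chain, which closes a ring.

Now we turn to the calculation. Both geometries and energies stem from OrbMol v2, which is a neural network potential. For our purposes, gas-phase electronic energy is meant, counted from the starting minimum, unless noted. For this ring closure we write down a barrier of 33.6 kcal/mol. The blind guess of 26.0 kcal/mol for the barrier came out 7.6 kcal/mol too low. Beside it on the board goes a reaction energy that comes to 14.7 kcal/mol from one end of the path to the other, where the products stay together as an ion pair. The path began from one starting conformer.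

Next we look at the two changing bonds at the transition state. The Wiberg bond orders stem from GFN2-xTB. There we find N2-C4 with a bond order of 0.45 in the transition state and C4-Br3 with a bond order of 0.39.

Now the distances, one bond at a time. Take N2-C4, the bond that forms. The product has N2-C4 measuring 1.54 Å in the path's last minimum, and the saddle point has N2-C4 at 1.98 Å at the saddle. The forecast of 2.05 Å for N2-C4 ended up 0.07 Å too long.

Then comes C4-Br3, the bond that breaks. The reactant has C4-Br3 measuring 1.95 Å at the start of the path, and the saddle point has C4-Br3 at 2.59 Å at the transition state. The forecast of 2.50 Å for C4-Br3 lay 0.09 Å too short. The potential was fitted to ωB97M-V in def2-TZVPD. The uphill reaction energy belongs to the gas phase. A polar solvent stabilises the ammonium and bromide ions, and there such a ring closure runs downhill.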